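Notes to self on the ring closure of `O=CCCC=O` to `O[C@@H]1CC=CO1`. Labelled reaction: `C([CH:8]=[O:6])[CH2:4][CH:1]=[O:5]>>C1[C@@H:8]([OH:6])[O:5][CH:1]=[CH:4]1`.

What the drawing shows. The reactant is a chain of four carbons with an aldehyde group at each end. C1 carries O5 as one aldehyde, C8 carries O6 as the other. C4 is the methylene carbon next to C1, and H4 is one of its hydrogens. The remaining methylene carbon joins C4 to C8 and takes no part in the bond changes. In the product the former H4 sits on O6 as a hydroxyl group, O5 bridges C1 and C8, and the ring has five atoms. The bookkeeping: O6-H4 forms, O5-C8 forms, C4-H4 breaks. C1-C4 rises to a double bond, O5-C1 drops to a single bond, and C8-O6 drops to a single bond. The reacting atoms make a ring of six at the transition state. There is no second molecule to carry the hydrogen.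

What one would expect from the structures alone. The forecaster reasoned that an unassisted shift of hydrogen from carbon to oxygen should be expensive, since it judged the bond to hydrogen at C4 to be strong and, mistakenly, unpolarized (that bond is in fact activated and acidified by the adjacent aldehyde). It therefore expected a barrier above that of a plain addition to an aldehyde. On the sequence, the forecaster argued that O5 could start to engage C8 with no other bond needing to break. It thought that this partial addition would push electron density onto O6 and should turn O6 into a better acceptor for H4. The ring bond was thus expected to go ahead of the hydrogen transfer. The forecaster pictured a path with ring closure as one phase and hydrogen migration as a second phase, over a single saddle. It expected the transition state to be central.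

Conventions before any number: barriers are counted from the minimum at the reactant end of the path; unless something else is named they are given in electronic energy, in the gas phase, at B3LYP-D3(BJ)/def2-SVP. Also, by bond order is meant the Wiberg bond order in the IAO basis.

Now along the path. At the reactant end the thing to check is how close H4 stands to O6 and O5 to C8; the calculation gives that at 1% of the stretch of the path in which the bonds change the electronic energy at B3LYP-D3(BJ)/def2-SVP in the gas phase is 11.3 kcal/mol above the minimum at the reactant end of the path, with O6-H4 at 2.08 Å (bond order 0.02), O5-C8 at 2.28 Å (0.08), C4-H4 at 1.10 Å (0.88).

Next question: how high is the top, and where is it? For the top the calculation gives a barrier of 42.9 kcal/mol in electronic energy above the minimum at the reactant end of the path at B3LYP-D3(BJ)/def2-SVP in the gas phase. The second level, on the same geometry, gives a barrier of 44.5 kcal/mol in electronic energy above the minimum at the reactant end of the path at ωB97M-V/def2-TZVP//B3LYP-D3(BJ)/def2-SVP in the gas phase. On the height, the blind forecast of 40.0 kcal/mol for the barrier in electronic energy above the minimum at the reactant end of the path at B3LYP-D3(BJ)/def2-SVP in the gas phase came out 2.9 kcal/mol too low. As for the place, the transition state comes at 38% of the stretch of the path in which the bonds change. On that, the blind forecast that the transition state would be central holds: judged by how far the bond changes have come, the transition state is central.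

How do the two bonds to H4 relate? According to the calculation, along the path C4-H4 and O6-H4 change together. For the ring bond at the saddle point, O6-H4 is further along than O5-C8 at the transition state. On the sequence over the whole path, the blind forecast that O5-C8 would change before O6-H4 along the path has the calculation leaning against it: O6-H4 is ahead at the transition state, though not by enough on every measure for a firm call. On the shape of the path, the forecast that the path would run in two stages does not hold: along the path the bonds change in one stage.

Finally the product end, where the ring bond and the new hydroxyl group are what to look at: at 98% of the stretch of the path in which the bonds change the electronic energy at B3LYP-D3(BJ)/def2-SVP in the gas phase is 16.4 kcal/mol above the minimum at the reactant end of the path, with O6-H4 at 0.97 Å (bond order 0.83), O5-C8 at 1.57 Å (0.80), C4-H4 at 2.29 Å (0.02).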